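`[BH3-:4][NH3+:6].C[C:3](C)=[N:8]c1cccc(F)c1>>[BH2:4][NH2:6].C[CH:3](C)[NH:8]c1cccc(F)c1`

`[BH3-:4][NH3+:6].COC[N:8]=[C:3](C)C>>[BH2:4][NH2:6].COC[NH:8][CH:3](C)C`

Read from left to right, both reactions drawn here are of one class: each is a transfer of two hydrogens from an amine borane to an imine.

The 3-fluorophenyl member and the methoxymethyl member share one reductant, the amine borane, in which B4 is bonded to N6. B4 carries three hydrogens, H4 among them, and a formal negative charge; N6 carries three hydrogens, H6 among them, and a formal positive charge. The partner in each member is an imine whose C3 bears two methyl groups and is double-bonded to N8. The reacting atoms are the same in both members. Two bonds form, H6-N8 and H4-C3, and two break, H6-N6 and B4-H4. The C3-N8 bond drops to a single bond. The one group that differs stands on N8, an atom at which a new bond forms. In the 3-fluorophenyl member, N8 is bonded to a ring carbon of a benzene ring, with fluorine meta to that carbon. In the methoxymethyl member, N8 is bonded to a methylene carbon that carries a methoxy oxygen. Each member gives a neutral boron-nitrogen product, in which B4 and N6 remain bonded and each carries two hydrogens, and a secondary amine, in which N8 bears the former H6, its own group and the isopropyl carbon C3.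

The two barriers have one kind of zero: the separated molecules; each structure is optimised at B3LYP-D3(BJ)/def2-SVP, and the harmonic frequencies are computed on it at the same level; at 1.0 kcal/mol or less a gap counts as too close to call; all barriers here come from one level, B3LYP-D3(BJ)/def2-SVP, in the gas phase; the free energies are for 298.15 K, each molecule taken as an ideal gas at 1 atm; at the saddle point the two molecules move as one: of two molecules' translation and rotation only one molecule's is left, and the free energy counts that loss where the electronic energy does not.

The 3-fluorophenyl member comes to a barrier of 5.3 kcal/mol in electronic energy, the methoxymethyl member to one of 3.1 kcal/mol; the gap is 2.2 kcal/mol, and the lower barrier is the methoxymethyl member's.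

In free energy the barrier is 16.6 kcal/mol for the 3-fluorophenyl member and 13.9 kcal/mol for the methoxymethyl member; between the two lies a gap of 2.7 kcal/mol, the methoxymethyl member being the lower.

The barriers move by +11.3 kcal/mol for the 3-fluorophenyl member and by +10.8 kcal/mol for the methoxymethyl member between electronic energy and free energy; the gap, the methoxymethyl member's barrier less the 3-fluorophenyl member's, goes from -2.2 kcal/mol to -2.7 kcal/mol: a move of 0.5 kcal/mol.

Taking the counted pairs of the class together, 77 pairs of 79 reactions, a gap moves by 0.6 kcal/mol in the median where a barrier moves by 10.5 kcal/mol (sizes alone), and by 1.1 kcal/mol or less in eight pairs of ten; among the 45 pairs with a called gap in electronic energy the order is the same in free energy for 33, the other way round for none and too close to call for 12; this pair is among those counted.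

With a further pair of the class in view, carry the gap over from electronic energy to free energy unchanged and allow 1.1 kcal/mol, which covers eight cases of ten; a single barrier is another matter: its median move, 10.5 kcal/mol, is at least twice the gap's, 0.6 kcal/mol; the 1.1 kcal/mol comes from the spread of the gaps' moves and holds nothing of the error of the harmonic treatment.

The gap of this pair moves by 0.5 kcal/mol, which lies within the 1.1 kcal/mol of eight in ten; the pair's order holds: the methoxymethyl member has the lower barrier in electronic energy and in free energy.

How often such an estimate holds was counted on some computed cases of the class; for further cases it may hold less often.

Outside that comparison, on the same geometries, the more reliable ωB97M-V/def2-TZVP gives electronic barriers of 12.6 kcal/mol for the 3-fluorophenyl member and 10.9 kcal/mol for the methoxymethyl member.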